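Bonds made and broken in `C[C:1]1(C)[C:6](=O)[CH:8]=[C:3]1CC#N>>C[C:1](C)=[C:3](CC#N)[CH:8]=[C:6]=O`, by atom label, for later me. C6-C1 breaks, and it is the one bond lost; no new bond forms between atoms that were apart. C6-C8 rises to a double bond, C3-C1 rises to a double bond, and C8-C3 drops to a single bond.

Reading the drawing again: the four-membered ring of the reactant runs C1, C6, C8, C3, with its double bond between C8 and C3. C1 carries the two methyl groups, C6 the carbonyl oxygen, C3 the cyanomethyl group and C8 the one ring hydrogen. In the product the ring is gone. C1 keeps both methyl groups and is doubly bonded to C3, and the chain ends in C8, C6 and the oxygen, with two double bonds in a row.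

As drawn, from left to right, this step is an electrocyclic ring opening of a cyclobutenone to a vinylketene.

The saddle point and the minima on both sides were optimised at B3LYP-D3(BJ)/def2-SVP, and each other level in these notes is a single point on those geometries. Questions to keep open: how high is the barrier at that level, what do the other three levels give for this same saddle point, and where does the reaction energy land at each?

Unless something else is named, an energy here is an electronic energy at B3LYP-D3(BJ)/def2-SVP in the gas phase, and a barrier is counted from the reactant at its lowest located minimum. For opening the ring, the calculation gives a barrier in electronic energy above the reactant at its lowest located minimum at B3LYP-D3(BJ)/def2-SVP in the gas phase that comes to 28.2 kcal/mol. The single points open with a barrier in electronic energy above the reactant at its lowest located minimum at M06-2X/6-311+G(d,p)//B3LYP-D3(BJ)/def2-SVP in the gas phase that comes to 31.4 kcal/mol. Staying with that basis set, next comes a barrier in electronic energy above the reactant at its lowest located minimum at ωB97X-D/6-311+G(d,p)//B3LYP-D3(BJ)/def2-SVP in the gas phase that comes to 33.2 kcal/mol. Then, with the basis set of the geometry's own level, there is a barrier in electronic energy above the reactant at its lowest located minimum at ωB97X-D/def2-SVP//B3LYP-D3(BJ)/def2-SVP in the gas phase that comes to 33.8 kcal/mol.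

Now the two ends of the step, taken in the same order. The geometry's own level has a reaction energy in electronic energy between the separate, relaxed molecules of the two sides at B3LYP-D3(BJ)/def2-SVP in the gas phase that comes to -1.6 kcal/mol. The single points begin with a reaction energy in electronic energy between the separate, relaxed molecules of the two sides at M06-2X/6-311+G(d,p)//B3LYP-D3(BJ)/def2-SVP in the gas phase that comes to 0.1 kcal/mol. Next stands a reaction energy in electronic energy between the separate, relaxed molecules of the two sides at ωB97X-D/6-311+G(d,p)//B3LYP-D3(BJ)/def2-SVP in the gas phase that comes to 3.0 kcal/mol. Then comes a reaction energy in electronic energy between the separate, relaxed molecules of the two sides at ωB97X-D/def2-SVP//B3LYP-D3(BJ)/def2-SVP in the gas phase that comes to 4.2 kcal/mol.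

Last, the barrier again, as shifts against the geometry's own level, one single point at a time. Going from B3LYP-D3(BJ)/def2-SVP to M06-2X/6-311+G(d,p)//B3LYP-D3(BJ)/def2-SVP, in electronic energy in the gas phase, raises the barrier, counted from the reactant at its lowest located minimum, by 3.2 kcal/mol. With the second single point, going from B3LYP-D3(BJ)/def2-SVP to ωB97X-D/6-311+G(d,p)//B3LYP-D3(BJ)/def2-SVP, in electronic energy in the gas phase, raises the barrier, counted from the reactant at its lowest located minimum, by 5.0 kcal/mol. For the third single point, going from B3LYP-D3(BJ)/def2-SVP to ωB97X-D/def2-SVP//B3LYP-D3(BJ)/def2-SVP, in electronic energy in the gas phase, raises the barrier, counted from the reactant at its lowest located minimum, by 5.6 kcal/mol.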